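What did the forecaster have to go on? Only the two drawn molecules, the bonds that change, and the question asked; no energy, no length and no bond order from any calculation. To fix the names, partner A is `[CH:9]#[N+:4][NH-:1]`, which bears N1, N4 and C9, and partner B is `[CH2:8]=[C:2](C)COC`, which bears C2 and C8. Partner A is a chain of three heavy atoms, with a formal negative charge on N1 and a formal positive charge on N4. Partner B is an alkene whose C8 is a plain methylene end, while C2 carries a methyl group and a methoxymethyl group. As drawn, the bond C9-C8 forms and the bond N1-C2 forms, and the product `COC[C@@]1(C)CC=NN1` holds a ring of five atoms.

How would one reason from that alone? The forecaster reasoned that pi bonds are traded for sigma bonds while nothing breaks, so that the step should release a great deal of energy. It reasoned that a saddle point on such a path should come early, with both new bonds still long. The two ends were not expected to be alike. The forecaster thought that C9 bears only a hydrogen and that C8 is the open end of the alkene, so that C9-C8 should be the shorter contact. N1 would have to reach the fully substituted C2, and the forecaster expected that contact to be the longer one. On the height of the climb, the forecaster argued that a small dipole adding to a plain alkene should meet a low barrier. It thought that the ether chain would neither help nor hurt, and that the substitution at C2 should add only a small cost.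

What has to be known first? Whether there is one saddle point with one mode leading through it. In the calculation the path has a single stage, and the optimised saddle point, where the reacting atoms form a ring of five atoms, has a single imaginary frequency of 370i cm-1.

Next question: how long are the two new contacts there? The carbon-carbon contact comes out as C9-C8 measuring 2.30 Å at the transition state. On this length, the forecast of 2.15 Å for C9-C8 was 0.15 Å too short, which counts as a hit. The nitrogen-carbon contact is found as N1-C2 measuring 2.46 Å. The forecast of 2.45 Å for N1-C2 was 0.01 Å too short, which counts as a hit. For scale, the finished ring has C9-C8 measuring 1.51 Å at the product end of the path and N1-C2 measuring 1.49 Å.

A length alone does not say how much bonding is in place, and for that a definition is needed: by bond order is meant the Wiberg bond order in the IAO basis, by charge the IAO charge, at B3LYP-D3(BJ)/def2-SVP. With that settled, C9-C8 has made 27% of its change in bond order at the transition state, and N1-C2 has made 20% of its change in bond order. Over the pair, the two forming bonds have made 23% of their change in bond order on average. The old multiple bonds can be asked the same thing: the alkene shows a C8-C2 bond order of 1.65, and partner A shows a C9-N4 bond order of 2.12. Where on the path does the saddle point then stand? The blind forecast that the transition state would be early holds: the transition state is early.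

What does it cost each molecule to reach this shape? Before any energy, the convention: the level is ωB97M-V/def2-TZVP//B3LYP-D3(BJ)/def2-SVP in the gas phase and the energies are given in electronic energy with zero-point energy, unless something else is named; a barrier is counted from the separated molecules. Bending the three-atom chain takes 11.1 kcal/mol of electronic energy to distort partner A into its transition-state shape at B3LYP-D3(BJ)/def2-SVP in the gas phase. The alkene needs 4.8 kcal/mol of electronic energy to distort partner B into its transition-state shape at B3LYP-D3(BJ)/def2-SVP in the gas phase. Against these stands an electronic interaction energy of -11.3 kcal/mol between the two distorted partners at the transition state at B3LYP-D3(BJ)/def2-SVP in the gas phase.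

What lies at the end of the path? The computed balance is a reaction energy in electronic energy with zero-point energy between the separate, relaxed molecules of the two sides at ωB97M-V/def2-TZVP//B3LYP-D3(BJ)/def2-SVP in the gas phase that comes to -64.3 kcal/mol.

How high, finally, is the climb? The answer from the calculation is a barrier in electronic energy with zero-point energy above the separated molecules at ωB97M-V/def2-TZVP//B3LYP-D3(BJ)/def2-SVP in the gas phase that comes to 9.6 kcal/mol. Concerning that height, the blind forecast of 11.0 kcal/mol for the barrier in electronic energy with zero-point energy above the separated molecules at ωB97M-V/def2-TZVP//B3LYP-D3(BJ)/def2-SVP in the gas phase was 1.4 kcal/mol too high, which counts as a hit.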